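Let us start with what is drawn on the board. One partner, `[CH:1]#[N+:7][CH2-:8]`, is a three-atom chain: C1 bears one hydrogen, N7 in the middle carries the formal positive charge, and C8 is a methylene end with the formal negative charge. The other partner, `C[C:4]([N+](=O)[O-])=[CH2:3]`, is an alkene in which C3 is a bare methylene end, and C4 carries both a methyl group and a nitro group. The bonds C1-C3 and C8-C4 form, C1-N7 drops to a double bond, and C3-C4 drops to a single bond. What we get is `C[C@@]1([N+](=O)[O-])CC=NC1`, a five-membered ring.

Before any energy, we hear the forecaster. The forecaster reasoned that the filled orbital of the three-atom partner would lie high and the empty orbital of the nitroalkene low, so that the barrier should be very low. It reasoned that the two groups on C4 would add something to the climb, and that the nitro group should more than offset that. For the reaction energy, the forecaster argued that a charge-separated partner should give up a great deal of energy on ring closure. It thought that the quaternary carbon and the lost conjugation of the nitro group would trim that release somewhat.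

Now we need a convention: barriers are counted from the separated molecules; unless something else is named they are given in electronic energy, in the gas phase, at ωB97M-V/def2-TZVP//B3LYP-D3(BJ)/def2-SVP. For this saddle point we write down a 0.8 kcal/mol barrier in electronic energy above the separated molecules at ωB97M-V/def2-TZVP//B3LYP-D3(BJ)/def2-SVP in the gas phase. The blind forecast of 4.0 kcal/mol for the barrier in electronic energy above the separated molecules at ωB97M-V/def2-TZVP//B3LYP-D3(BJ)/def2-SVP in the gas phase lies 3.2 kcal/mol over the calculated value. On the product side, the blind forecast of -62.0 kcal/mol for the reaction energy in electronic energy between the separate, relaxed molecules of the two sides at ωB97M-V/def2-TZVP//B3LYP-D3(BJ)/def2-SVP in the gas phase lies 15.6 kcal/mol over the calculated value.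

Next we walk through the kinds of energy. Going from electronic energy to electronic energy with zero-point energy at B3LYP-D3(BJ)/def2-SVP in the gas phase raises the barrier, counted from the separated molecules, by 1.5 kcal/mol. With the thermal terms, going from electronic energy to enthalpy at B3LYP-D3(BJ)/def2-SVP in the gas phase moves the barrier, counted from the separated molecules, by 0.9 kcal/mol, which counts as about the same. The free energy of activation is the difference in Gibbs energy between the saddle point and the starting molecules, at a stated temperature and standard state. Here the board takes a 14.2 kcal/mol barrier in free energy (harmonic, 1 atm) above the separated molecules at ωB97M-V/def2-TZVP//B3LYP-D3(BJ)/def2-SVP in the gas phase. With the other treatment of the low modes we note a 14.2 kcal/mol barrier in free energy (low modes after Grimme, 1 atm) above the separated molecules at ωB97M-V/def2-TZVP//B3LYP-D3(BJ)/def2-SVP in the gas phase. Changing the standard state leaves us with a 12.3 kcal/mol barrier in free energy (harmonic, 1 M) above the separated molecules at ωB97M-V/def2-TZVP//B3LYP-D3(BJ)/def2-SVP in the gas phase.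

Finally we keep the geometries and go through the methods on the board: the barrier in electronic energy above the separated molecules in the gas phase, always with the saddle point and the minima on both sides as optimised at B3LYP-D3(BJ)/def2-SVP, comes to -2.8 kcal/mol at B3LYP-D3(BJ)/def2-SVP, 2.3 kcal/mol at B3LYP/6-31G(d), -1.8 kcal/mol at M06-2X/6-311+G(d,p), -0.1 kcal/mol at M06-2X/def2-TZVP and 0.8 kcal/mol at ωB97M-V/def2-TZVP. We take the shifts one by one. Set against B3LYP-D3(BJ)/def2-SVP, B3LYP/6-31G(d)//B3LYP-D3(BJ)/def2-SVP raises the barrier, counted from the separated molecules, by 5.1 kcal/mol, both in electronic energy in the gas phase. Set against B3LYP-D3(BJ)/def2-SVP, M06-2X/6-311+G(d,p)//B3LYP-D3(BJ)/def2-SVP moves the barrier, counted from the separated molecules, by 1.0 kcal/mol, which counts as about the same, both in electronic energy in the gas phase. Set against B3LYP-D3(BJ)/def2-SVP, M06-2X/def2-TZVP//B3LYP-D3(BJ)/def2-SVP raises the barrier, counted from the separated molecules, by 2.7 kcal/mol, both in electronic energy in the gas phase.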